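One bond has to be made and one broken in `C[C:6](=[O:8])[N:1](c1cccnc1)[Si:4](C)(C)C>>C/[C:6]([O:8][Si:4](C)(C)C)=[N:1]\c1cccnc1`: Si4-O8 forms and Si4-N1 breaks, as the trimethylsilyl group passes from N1 to O8 within one molecule. The reactant is a tertiary acetamide whose amide nitrogen carries the silyl group. N1 bears three substituents: the carbonyl carbon C6, the silicon Si4 and a pyridine ring. That ring is joined to N1 through a ring carbon separated from the ring nitrogen by one other ring carbon, which places the ring nitrogen two ring bonds from the point of attachment. C6 carries a methyl group and the doubly bonded O8, and a single bond joins it to N1. In the reactant, O8 is bonded to C6 alone. Si4 carries three methyl groups in addition to its bond to N1. The product is a silyl imidate, an isomer of the reactant. N1-C6 rises to a double bond and C6-O8 drops to a single bond; O8 now bears the silyl group, and N1 now bears the pyridine ring and the double bond to C6.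

31 reactions that we have computed ourselves make up a card (the numbers of one class's reactions, counted together) of this reaction's class: each is, as drawn, a 1,3-shift of a silyl group from nitrogen to oxygen; without exception they start from a carboxamide with a silyl group on nitrogen; they have 12 to 18 non-hydrogen atoms in all. At ωB97M-V/def2-TZVP//B3LYP-D3(BJ)/def2-SVP in the gas phase, all energies are electronic; a barrier counts from the minimum at the reactant end of the path. The card's barriers: median 18.5 kcal/mol; eight in ten from 12.9 kcal/mol to 20.1 kcal/mol. Tried on its own members, each left out in turn, the median of the others misses the calculated barrier by 2.6 kcal/mol on the mean; 55% of these estimates lie within two kcal/mol. Without this reaction in the count the card's median, its estimate, is 18.5 kcal/mol. Calculated, this reaction's barrier is 15.7 kcal/mol. Among the card's barriers this one lies inside the span that holds eight of ten. The estimate came out 2.8 kcal/mol too high, a miss about as large as the card's mean error of 2.6 kcal/mol. At the saddle point, for Si4-O8 the card's middle eight tenths run from 1.99 Å to 2.06 Å, the card's estimate is 2.04 Å, the calculated length 2.00 Å; for Si4-N1 the card's middle eight tenths run from 2.02 Å to 2.11 Å, the card's estimate is 2.09 Å, the calculated length 2.07 Å.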